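In `COC(=O)C[C@:6]1([C:9](C)=O)[CH:4]=[CH:8][CH:1]=[CH:2]1`, the ring carbon C6 carries two groups: an acetyl group, joined through its carbonyl carbon C9, and a (methoxycarbonyl)methyl group. C6 has the ring carbons C4 and C2 as neighbours, and each of these belongs to one of the two ring double bonds, C4-C8 and C1-C2. Both reactants are built on a five-membered carbon ring. The step as drawn is `COC(=O)C[C@:6]1([C:9](C)=O)[CH:4]=[CH:8][CH:1]=[CH:2]1>>COC(=O)C[C:6]1=[CH:2][CH:1]=[CH:8][C@@H:4]1[C:9](C)=O`. The C9-C6 bond breaks and the C9-C4 bond forms, which moves the acetyl group to the neighbouring ring carbon. C6-C2 rises to a double bond and C8-C1 rises to a double bond. C4-C8 drops to a single bond and C1-C2 drops to a single bond. The second member, `C[C:9](=O)[C@:6]1(C2CC2)[CH:4]=[CH:8][CH:1]=[CH:2]1`, has the same acetyl group on C6 and a cyclopropyl group in place of the (methoxycarbonyl)methyl group. The varied group therefore sits directly on a reacting atom: C6 gives up its bond to C9 and keeps this group.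

The forecaster reasoned that anything easing the change of C6 from a quaternary centre to a trigonal, conjugated one should bring the barrier down. The forecaster assumed that the saturated methylene of the (methoxycarbonyl)methyl group would keep the ester carbonyl out of conjugation with the ring. The cyclopropyl group should conjugate through its bent bonds with the developing trigonal centre at C6, and it should also stabilize the product diene. Further, the forecaster reasoned that the rigid cyclopropyl ring would sit close to the acetyl group in the reactant, and that this contact would ease once C9 moved towards C4. Both effects should point the same way, so the forecaster expected the cyclopropyl member to have the lower barrier. The forecaster guessed a figure for the gap as well.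

The level is ωB97M-V/def2-TZVP//B3LYP-D3(BJ)/def2-SVP in the gas phase and the energies are given in electronic energy, unless something else is named; a barrier is counted from the reactant at its lowest located minimum. As to the order of the two members, the blind forecast that the cyclopropyl member would have the lower barrier holds: the barrier in electronic energy above the reactant at its lowest located minimum at ωB97M-V/def2-TZVP//B3LYP-D3(BJ)/def2-SVP in the gas phase for the (methoxycarbonyl)methyl member, 23.0 kcal/mol, is higher than that for the cyclopropyl member, 21.2 kcal/mol. The blind forecast of 2.0 kcal/mol for the gap by which the cyclopropyl member would lie below the other, both barriers taken in electronic energy above the reactant at its lowest located minimum at ωB97M-V/def2-TZVP//B3LYP-D3(BJ)/def2-SVP in the gas phase, came out 0.2 kcal/mol too large, which counts as a hit. In the calculation, the barrier in electronic energy above the reactant at its lowest located minimum at ωB97M-V/def2-TZVP//B3LYP-D3(BJ)/def2-SVP in the gas phase of the cyclopropyl member lies 1.8 kcal/mol below that of the (methoxycarbonyl)methyl member.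

Attention now turns to the transition state, beginning at the carbon that bears the varied group. C9-C4 at the transition state of the (methoxycarbonyl)methyl member, 1.92 Å, and C9-C6, 1.93 Å, are about the same. C9-C4 at the transition state of the cyclopropyl member, 1.93 Å, and C9-C6, 1.93 Å, are about the same. Bond orders are Wiberg bond orders in the IAO basis, at B3LYP-D3(BJ)/def2-SVP. Setting the two members side by side, the two members are about the same in the C9-C4 distance, the C9-C6 distance, the share of its change in bond order that C9-C4 has made and the share of its change in bond order that C9-C6 has made, all at the transition state. For the position of the saddle point along the step, the transition state is central in both members.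

The step ends at `COC(=O)C[C:6]1=[CH:2][CH:1]=[CH:8][C@@H:4]1[C:9](C)=O` and `C[C:9](=O)[C@@H:4]1[CH:8]=[CH:1][CH:2]=[C:6]1C1CC1`, where C6 is a ring carbon of a double bond and C4 bears the acetyl group and a hydrogen. Between the two sides of the step, the reaction energy in electronic energy between the separate, relaxed molecules of the two sides at ωB97M-V/def2-TZVP//B3LYP-D3(BJ)/def2-SVP in the gas phase for the cyclopropyl member, -3.5 kcal/mol, is lower than that for the (methoxycarbonyl)methyl member, -0.5 kcal/mol. A final pair of barriers comes from the method used for the geometries: the barrier in electronic energy above the reactant at its lowest located minimum at B3LYP-D3(BJ)/def2-SVP in the gas phase for the cyclopropyl member, 18.4 kcal/mol, is lower than that for the (methoxycarbonyl)methyl member, 20.3 kcal/mol.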